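`c1cncc([C:8]2=[CH:7][C@H:3]3CC[C@@H:9]2[C:1]3=[O:4])c1>>[O+:4]#[C-:1].c1cncc([C:8]2=[CH:9]CC[CH:3]=[CH:7]2)c1`

Reading the reactant: C8 carries a pyridine ring, attached at the ring carbon meta to the nitrogen, and has a double bond to C7, which bears one hydrogen. C3 and C9 each bear one hydrogen, and both are bonded to the carbonyl carbon C1, whose oxygen is O4. C9 is bonded to C8, C3 is bonded to C7, and two methylene groups link C3 to C9. The molecule is a ketone: C1 is joined to two atoms of the six-membered ring made up of C3, C7, C8, C9 and the two methylene carbons.

In the reaction, C3-C1 breaks and C9-C1 breaks, and C1 departs with O4 as carbon monoxide, where C1-O4 rises to a triple bond. The six-membered ring becomes a diene: C3-C7 rises to a double bond, C8-C9 rises to a double bond, and C7-C8 drops to a single bond. C3 and C9 now each bear one hydrogen, a methylene neighbour and a double bond.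

53 reactions that we have computed ourselves make up a card (the numbers of one class's reactions, counted together) of this reaction's class: each is, as drawn, a cheletropic loss of carbon monoxide from a cyclic ketone to a diene; these reactions all start from a norborn-2-en-7-one with hydrogen or a methoxy, methoxycarbonyl, methyl, phenyl or trifluoromethyl group on a double-bond carbon of the ring; each holds 14 to 20 non-hydrogen atoms in all. From member to member of the card the group on the other double-bond carbon changes. Electronic energies throughout, at ωB97M-V/def2-TZVP//B3LYP-D3(BJ)/def2-SVP in the gas phase; barriers are measured from the minimum at the reactant end of the path. The card's barriers: median 37.9 kcal/mol; eight in ten from 36.0 kcal/mol to 39.9 kcal/mol. The card checks itself: one member is left out and estimated by the median of the rest, and so each in turn; the mean miss is 1.2 kcal/mol, and 81% of the members are met within two kcal/mol. Without this reaction in the count the card's median, its estimate, is 37.9 kcal/mol. For this reaction the calculation gives a barrier of 38.0 kcal/mol. Among the card's barriers this one lies inside the span that holds eight of ten. The estimate came out 0.1 kcal/mol too low, a miss smaller than the card's mean error of 1.2 kcal/mol. The card tells the two breaking bonds by their length: in each of its reactions the shorter one and the longer one; at the saddle point, eight of ten of the card's reactions show the shorter breaking bond (C9-C1 here) at 2.03 Å to 2.10 Å; estimate 2.07 Å, calculation 2.04 Å; eight of ten of the card's reactions show the longer breaking bond (C3-C1 here) at 2.11 Å to 2.23 Å; estimate 2.14 Å, calculation 2.17 Å.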